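The 4-(methoxycarbonyl)phenyl member: `COC(=O)c1ccc([CH2:6][CH2:4][O:3][CH:8]=[O:9])cc1>>COC(=O)c1ccc([CH:6]=[CH2:4])cc1.[O:3]=[CH:8][OH:9]`

The trifluoroacetyl member: `O=C(C(F)(F)F)[CH2:6][CH2:4][O:3][CH:8]=[O:9]>>[OH:9][CH:8]=[O:3].O=C(C(F)(F)F)[CH:6]=[CH2:4]`

Read from left to right, both reactions drawn here are of one class: each is an ester pyrolysis (syn elimination of an acid from a carboxylic or carbonic ester).

Same in both: the reactant is a formate ester. The formyl carbon C8 is double-bonded to O9 and single-bonded to O3, O3 sits on the methylene carbon C4, and C4 is bonded to C6, which carries H6. The bond changes are the same too. H6-O9 forms, H6-C6 breaks and C4-O3 breaks. C6-C4 rises to a double bond, O3-C8 rises to a double bond, and C8-O9 drops to a single bond. At the transition state the reacting atoms form a ring of six atoms: C6, H6, O9, C8, O3 and C4.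

The changed group is the other substituent on C6. It stands directly on a reacting atom, the carbon that gives up H6 and ends up double-bonded to C4. In the 4-(methoxycarbonyl)phenyl member, C6 is attached to a benzene ring, and the methoxycarbonyl group is para to that attachment, out on the far side of the ring from the reacting atoms. In the trifluoroacetyl member, C6 is attached straight to a ketone carbonyl carbon, which also carries a trifluoromethyl group.

Products: both members give formic acid, with the former H6 on O9 and C8 double-bonded to O3. The alkene from the 4-(methoxycarbonyl)phenyl member is a styrene with the methoxycarbonyl group para to the vinyl group. The alkene from the trifluoroacetyl member is trifluoromethyl vinyl ketone.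

Both members' barriers are counted from the reactant at its lowest located minimum; the numbers compared are electronic energies in the gas phase; no lower barrier is named where the two lie within 1.0 kcal/mol; the energies at both levels rest on the geometries optimised at B3LYP-D3(BJ)/def2-SVP.

At B3LYP-D3(BJ)/def2-SVP the barrier is 45.1 kcal/mol for the 4-(methoxycarbonyl)phenyl member and 36.3 kcal/mol for the trifluoroacetyl member: the trifluoroacetyl member has the lower barrier, by 8.8 kcal/mol.

The barriers at B3LYP-D3(BJ)/def2-TZVP are 45.0 kcal/mol for the 4-(methoxycarbonyl)phenyl member and 36.6 kcal/mol for the trifluoroacetyl member: the trifluoroacetyl member has the lower barrier, by 8.4 kcal/mol.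

From B3LYP-D3(BJ)/def2-SVP to B3LYP-D3(BJ)/def2-TZVP the 4-(methoxycarbonyl)phenyl member's barrier moves by -0.1 kcal/mol and the trifluoroacetyl member's by +0.3 kcal/mol; taken as the trifluoroacetyl member's barrier less the 4-(methoxycarbonyl)phenyl member's, the gap is -8.8 kcal/mol at B3LYP-D3(BJ)/def2-SVP and -8.4 kcal/mol at B3LYP-D3(BJ)/def2-TZVP, a move of 0.4 kcal/mol.

Among 195 counted pairs that 212 reactions of the class form, by size, the median move is 1.0 kcal/mol for a barrier and 0.5 kcal/mol for a gap, and eight gaps of ten move by 1.2 kcal/mol or less; taken over the 139 pairs whose gap is called at B3LYP-D3(BJ)/def2-SVP: the same order at B3LYP-D3(BJ)/def2-TZVP in 126, the other order in none, too close to call in 13; the class's count takes in this pair too.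

For a further pair of this class, the gap at B3LYP-D3(BJ)/def2-TZVP is usually found within 1.2 kcal/mol of the gap at B3LYP-D3(BJ)/def2-SVP; against a gap's 0.5 kcal/mol, a barrier's own median move is 1.0 kcal/mol: twice as much or more; the 1.2 kcal/mol comes from the spread of the gaps' moves and says nothing of the error of either level.

This pair's gap moves by 0.4 kcal/mol, within the allowance of 1.2 kcal/mol; the trifluoroacetyl member has the lower barrier at B3LYP-D3(BJ)/def2-SVP and at B3LYP-D3(BJ)/def2-TZVP alike: the order holds.

How often such an estimate holds was counted on some computed cases of the class; for further cases it may hold less often.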